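In the azomethine ylide `CC(C)/[CH:3]=[N+:7](\C)[CH2-:5]`, N7 bears a methyl group and a formal positive charge, and it stands between the two carbons that react. C3 is joined to N7 by a double bond and carries an isopropyl group and one hydrogen. C5 is a bare methylene end with a formal negative charge. The alkyne `C[C:8]#[CH:9]` has the triple bond C8-C9, with a methyl group on C8 and one hydrogen on C9.

C3 can pair with C8 or with C9, and C5 then takes the other alkyne carbon, so the same partners can join in two ways. Both ways close a five-membered ring of C3, N7, C5, C8 and C9. In both, C3-N7 drops to a single bond and the triple bond C8-C9 becomes a ring double bond. The formal charges on N7 and C5 are gone in the product.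

The path named substituted carbon at unsubstituted carbon runs as `CC(C)/[CH:3]=[N+:7](\C)[CH2-:5].C[C:8]#[CH:9]>>CC(C)[C@H:3]1[N:7](C)[CH2:5][C:8](C)=[CH:9]1`. C3-C9 and C5-C8 form, and the product `C[C:8]1=[CH:9][C@@H:3](C(C)C)[N:7](C)[CH2:5]1` has the isopropyl-bearing C3 bound to C9 with its hydrogen, while the methyl-bearing C8 is bound to the methylene C5. The path named substituted carbon at substituted carbon runs as `CC(C)/[CH:3]=[N+:7](\C)[CH2-:5].C[C:8]#[CH:9]>>CC(C)[C@@H:3]1[N:7](C)[CH2:5][CH:9]=[C:8]1C`. C3-C8 and C5-C9 form, and in the product `C[C:8]1=[CH:9][CH2:5][N:7](C)[C@H:3]1C(C)C` the isopropyl group and the methyl group stand on neighbouring ring atoms, C3 and C8, while C9 with its hydrogen is bound to C5.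

From these drawings the forecaster reasoned that the two substituents would meet at one forming bond in the path that joins C3 to C8. It reasoned that in the path joining C3 to C9 the isopropyl group would face only a hydrogen. The methyl group on C8 would then pair with the unencumbered methylene C5. The forecaster argued that the alkyl group on C3 would raise the orbital coefficient at that end of the ylide, which is probably mistaken, as an alkyl group tends to shift the donating orbital towards the far end, C5. It expected the accepting orbital of the alkyne to be largest at C9, probably also a mistake, as in the usual picture that orbital is slightly larger at the methyl-bearing C8. On the forecaster's premises, the pairing of coefficients at C3 and C9 should give better overlap. The forecaster expected that the substituted carbon at unsubstituted carbon path would have the lower barrier. The forecaster judged that an unactivated alkyne should limit the size of that gap.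

What follows is electronic energy at ωB97M-V/def2-TZVP on geometries from B3LYP-D3(BJ)/def2-SVP in the gas phase, with each barrier counted from the separated molecules, wherever nothing else is named. As to the two barriers, the blind forecast that the substituted carbon at unsubstituted carbon path would have the lower barrier holds: the barrier in electronic energy above the separated molecules at ωB97M-V/def2-TZVP//B3LYP-D3(BJ)/def2-SVP in the gas phase on the substituted carbon at unsubstituted carbon path, -0.2 kcal/mol, is lower than that on the substituted carbon at substituted carbon path, 1.1 kcal/mol. The blind forecast of 2.0 kcal/mol for the gap by which the substituted carbon at unsubstituted carbon path would lie below the other, both barriers taken in electronic energy above the separated molecules at ωB97M-V/def2-TZVP//B3LYP-D3(BJ)/def2-SVP in the gas phase, came out 0.7 kcal/mol too large, which counts as a hit.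

The bonds themselves come next. Bond orders are Wiberg bond orders in the IAO basis, at B3LYP-D3(BJ)/def2-SVP. Both paths have a transition state in which the reacting atoms form a ring of five atoms. The two forming bonds of the substituted carbon at unsubstituted carbon path are the ones to inspect: C3-C9 stands at 16% of its change in bond order at the transition state of the substituted carbon at unsubstituted carbon path, and C5-C8 stands at 17% of its change in bond order. At the transition state of the substituted carbon at unsubstituted carbon path, C5-C8 and C3-C9 are about equally far along. The rival path has C3-C8 and C5-C9 to inspect. C3-C8 stands at 17% of its change in bond order at the transition state of the substituted carbon at substituted carbon path, and C5-C9 stands at 19% of its change in bond order. Placing these points on their paths, the transition state is early in both paths. Side by side, the two paths are about the same in the mean share of their change in bond order that the two forming bonds have made and the synchronicity, all at the transition state.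

That leaves the energies of the two saddle points. Of the two, the substituted carbon at unsubstituted carbon path is favoured over the substituted carbon at substituted carbon path, of the paths computed, and the barrier in electronic energy above the separated molecules at ωB97M-V/def2-TZVP//B3LYP-D3(BJ)/def2-SVP in the gas phase of the substituted carbon at unsubstituted carbon path lies 1.3 kcal/mol below that of the substituted carbon at substituted carbon path. The products come next: the reaction energy in electronic energy between the separate, relaxed molecules of the two sides at ωB97M-V/def2-TZVP//B3LYP-D3(BJ)/def2-SVP in the gas phase on the substituted carbon at substituted carbon path, -91.6 kcal/mol, and that on the substituted carbon at unsubstituted carbon path, -91.9 kcal/mol, are about the same. A final comparison returns to the two saddle points: the barrier in electronic energy above the separated molecules at B3LYP-D3(BJ)/def2-SVP in the gas phase on the substituted carbon at unsubstituted carbon path, -2.3 kcal/mol, is lower than that on the substituted carbon at substituted carbon path, -1.1 kcal/mol.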